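The question is how high the barrier of the step `C[c:7]1[cH:6][cH:8]c(=O)o[cH:9]1.COB(OC)[C:4]#[CH:5]>>COB(OC)[C:4]1=[CH:5][C@H:8]2C(=O)O[C@@H:9]1[C:7](C)=[CH:6]2` is, and what that number depends on.

In the ring of `C[c:7]1[cH:6][cH:8]c(=O)o[cH:9]1`, C9 carries a hydrogen and stands next to the ring oxygen, and its neighbour C7 carries the methyl group. C8 stands next to the carbonyl carbon of the ring. In `[CH:5]#[C:4]B(OC)OC`, C4 carries the boron atom with its two methoxy groups, and C5 carries a hydrogen. Two bonds form, C8-C5 and C9-C4. C6-C7 rises to a double bond, while C8-C6 and C7-C9 drop to single bonds. C5-C4 is drawn triple on the left and double on the right. In `COB(OC)[C:4]1=[CH:5][C@@H:8]2[CH:6]=[C:7](C)[C@H:9]1OC2=O` the ring oxygen and the carbonyl group span C8 and C9 as a bridge.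

The step drawn here, read from left to right, is a Diels-Alder reaction of a 2-pyrone with an alkyne.

From these structures one would expect a moderately reactive ring. The forecaster reasoned that the carbonyl group would leave the ring somewhat electron-poor. It reasoned that the empty boron orbital would make the triple bond a better acceptor. The forecaster judged alkynes to be poorer dienophiles than comparable alkenes, and it expected a cost for pyramidalizing C8 and C9. For the overall energy, the forecaster expected a strong gain from two sigma bonds replacing two pi bonds. It expected part of that gain to be spent on giving up the ring's weak stabilisation and on forming the bridge. The forecaster concluded that the step would run clearly downhill.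

What follows is electronic energy at ωB97M-V/def2-TZVP on geometries from B3LYP-D3(BJ)/def2-SVP in the gas phase wherever nothing else is named, with each barrier counted from the separated molecules. The calculation gives a barrier of 19.0 kcal/mol in electronic energy above the separated molecules at ωB97M-V/def2-TZVP//B3LYP-D3(BJ)/def2-SVP in the gas phase. The blind forecast of 25.0 kcal/mol for the barrier in electronic energy above the separated molecules at ωB97M-V/def2-TZVP//B3LYP-D3(BJ)/def2-SVP in the gas phase came out 6.0 kcal/mol too high.

Now the level of theory, with the geometries left alone: keeping the structures of the saddle point and of the minima on both sides as B3LYP-D3(BJ)/def2-SVP gave them, the barrier in electronic energy above the separated molecules in the gas phase is 14.0 kcal/mol at B3LYP-D3(BJ)/def2-SVP, 13.6 kcal/mol at B3LYP-D3(BJ)/6-31G(d), 20.0 kcal/mol at ωB97X-D/6-311+G(d,p), 17.5 kcal/mol at ωB97X-D/def2-SVP and 19.0 kcal/mol at ωB97M-V/def2-TZVP. Each of these values can also be read as a shift from the level that supplied the geometries. For the first comparison, going from B3LYP-D3(BJ)/def2-SVP to B3LYP-D3(BJ)/6-31G(d)//B3LYP-D3(BJ)/def2-SVP, in electronic energy in the gas phase, moves the barrier, counted from the separated molecules, by 0.4 kcal/mol, which counts as about the same. Next, going from B3LYP-D3(BJ)/def2-SVP to ωB97X-D/def2-SVP//B3LYP-D3(BJ)/def2-SVP, in electronic energy in the gas phase, raises the barrier, counted from the separated molecules, by 3.5 kcal/mol. Finally, going from B3LYP-D3(BJ)/def2-SVP to ωB97X-D/6-311+G(d,p)//B3LYP-D3(BJ)/def2-SVP, in electronic energy in the gas phase, raises the barrier, counted from the separated molecules, by 6.0 kcal/mol.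

What remains is where the step leads. The step has a -37.0 kcal/mol reaction energy in electronic energy between the separate, relaxed molecules of the two sides at ωB97M-V/def2-TZVP//B3LYP-D3(BJ)/def2-SVP in the gas phase. The blind forecast of -21.0 kcal/mol for the reaction energy in electronic energy between the separate, relaxed molecules of the two sides at ωB97M-V/def2-TZVP//B3LYP-D3(BJ)/def2-SVP in the gas phase came out 16.0 kcal/mol too high. The path has a -29.7 kcal/mol reaction energy in electronic energy between the minima at the two ends of the path at ωB97M-V/def2-TZVP//B3LYP-D3(BJ)/def2-SVP in the gas phase. The same path shows a -25.7 kcal/mol reaction energy in electronic energy between the minima at the two ends of the path at B3LYP-D3(BJ)/def2-SVP in the gas phase.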